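Which bonds have to be made and which broken, and between which labelled atoms, in `C[N-:5][N+:7]#[C:6]c1c(F)c(F)c(F)c(F)c1F.CN(C)[C:1]#[N:8]>>CN(C)[c:1]1[n:5](C)[n:7][c:6](-c2c(F)c(F)c(F)c(F)c2F)[n:8]1`?

The step drawn here, read from left to right, is a 1,3-dipolar cycloaddition of a nitrile imine to a cyano group. Two bonds have to be made: C6-N8 and N5-C1. No bond has to be broken outright. What gives way is bond order in two triple bonds: C6-N7 drops to a double bond in a Kekulé drawing of the product, and N8-C1 drops to a double bond in the same drawing.

Now look at who carries what. The nitrile imine is a chain of three atoms, N5, N7 and C6. N5 carries a methyl group and the formal negative charge. N7 carries the formal positive charge and is bonded only to its two chain neighbours. C6 carries a pentafluorophenyl ring. The other molecule is dimethylcyanamide: C1 carries a dimethylamino group, and N8 is the terminal atom of the cyano group, with nothing on it beyond C1.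

New in the product is a five-membered triazole ring of C1, N5, N7, C6 and N8, and the formal charges on N5 and N7 are gone. N5 now bears its methyl group, N7 and C1; C1 bears the dimethylamino group, N5 and N8; C6 bears the pentafluorophenyl ring, N7 and N8.

In this class two molecules meet at the saddle point; level, geometries and harmonic frequencies: B3LYP-D3(BJ)/def2-SVP, gas phase; both barriers count from the separated molecules. Zero-point energy is what a molecule's vibrations keep at absolute zero; a barrier takes in its change from starting point to saddle point. For this step the calculation gives 4.2 kcal/mol in electronic energy and 4.4 kcal/mol with zero-point energy: its correction is +0.2 kcal/mol. Among 48 steps of this class the correction runs from +0.5 kcal/mol to +1.3 kcal/mol in four cases of five, with +0.8 kcal/mol as its median; the step told here lies under that range. An estimate for a further step of the class: its electronic barrier and 0.8 kcal/mol on top, give or take 0.5 kcal/mol; at least four counted steps in five bear that out. Checked on this step itself: 5.0 kcal/mol from the rule, 4.4 kcal/mol from the calculation, a distance of 0.6 kcal/mol, outside the margin.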